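Seeing the structures, one thinks at once of the five-membered ring that closes in `Clc1ccc([CH:3]=[N+:2]=[N-:1])cc1.C/[CH:6]=[CH:4]\C=O>>C[C@@H:6]1[N:1]=[N:2][C@H:3](c2ccc(Cl)cc2)[C@@H:4]1C=O`. The step drawn here, read from left to right, is a 1,3-dipolar cycloaddition of a diazo compound to an alkene. Partner A is `[N-:1]=[N+:2]=[CH:3]c1ccc(Cl)cc1`, which bears N1, N2 and C3, and partner B is `C/[CH:6]=[CH:4]\C=O`, which bears C4 and C6. The drawing fixes what has to change. Two bonds form: C3-C4 joins the diazo carbon to the alkene carbon that bears the aldehyde group, and N1-C6 joins the terminal nitrogen to the alkene carbon that bears the methyl group. C3-N2 drops to a single bond, and so does C4-C6. The new ring holds N1, N2, C3, C4 and C6, with the chlorophenyl group on C3, the aldehyde group on C4 and the methyl group on C6. In the product the two nitrogens are joined by a double bond.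

The forecaster reasoned that the aldehyde group would keep C4 electron-poor, mistaking C4 for the electrophilic end of the alkene, which is in fact the β carbon C6. It reasoned from that mistaken premise that C4 should suit the nucleophilic diazo carbon C3. The aryl group with its para chlorine was thought to spread the charge on C3 and to leave it in place. The forecaster expected C3-C4 to be the shorter of the two forming bonds at the transition state. The terminal nitrogen should be the weaker nucleophile, and, on the same mistaken view of the alkene, the methyl-bearing carbon C6 should be the weaker electrophile. N1-C6 would then stay clearly longer than C3-C4. The forecaster judged that both forming bonds would still be long against their final single-bond lengths. The forecaster concluded that the transition state would sit early along the path. The forecaster judged both partners to be activated, the alkene by its carbonyl group and the dipole by its aryl group. Counted from the complex, the free-energy barrier should also carry the entropic cost of organising two molecules into a cyclic arrangement. The forecaster inferred its barrier from these two considerations.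

Now to the calculated structure. The saddle point of the step has a single imaginary frequency of 399i cm-1. In that mode, of the stretching of the two forming bonds in the imaginary mode, C3-C4 makes up 51%. Along the path the bonds change in one stage. Start with the bond to the carbon that bears the aldehyde group: the optimised structure has C3-C4 at 2.31 Å at the transition state. The forecast of 2.20 Å for C3-C4 was 0.11 Å too short, which counts as a hit. The other forming bond sits at N1-C6 at 2.07 Å. The forecast of 2.55 Å for N1-C6 was 0.48 Å too long. The forecast that C3-C4 would be the shorter of the two forming bonds does not hold. The closed ring has C3-C4 at 1.56 Å at the product end of the path and N1-C6 at 1.49 Å.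

Turning from lengths to electrons, the charges are IAO charges and the bond orders are of Wiberg's kind, in the IAO basis, at B3LYP-D3(BJ)/def2-SVP. The new bonds show a C3-C4 bond order of 0.30 at the transition state and an N1-C6 bond order of 0.41. The old framework carries a C3-N2 bond order of 1.26, a C4-C6 bond order of 1.43 and an N1-N2 bond order of 2.21. C3-C4 stands at 31% of its change in bond order, and N1-C6 stands at 42% of its change in bond order. On average the two forming bonds stand at 37% of their change in bond order. The forming pair shows a synchronicity of 0.86 at the transition state. The blind forecast that the transition state would be early holds: this is an early transition state. Across the two molecules, partner A has given up 0.11 e of charge at the transition state, and partner B has taken up 0.11 e of charge at the transition state.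

Energies come next, and unless something else is named, barriers are counted from the complex of the two partners and given in free energy (harmonic, 1 atm), in the gas phase, at B3LYP-D3(BJ)/def2-TZVP//B3LYP-D3(BJ)/def2-SVP. Among the frontier orbitals, the gap from the HOMO of partner B to the LUMO of partner A at B3LYP-D3(BJ)/def2-SVP, 5.0 eV, is larger than the gap from the HOMO of partner A to the LUMO of partner B at B3LYP-D3(BJ)/def2-SVP, 3.9 eV. Bending the two molecules into their saddle-point shapes has a price, and the electronic distortion energy of partner B at B3LYP-D3(BJ)/def2-SVP in the gas phase, 9.1 kcal/mol, is smaller than that of partner A, 22.1 kcal/mol. Against that price stands an electronic interaction energy of -21.1 kcal/mol between the two distorted partners at the transition state at B3LYP-D3(BJ)/def2-SVP in the gas phase. The 22.1 kcal/mol of electronic energy to distort partner A, the 9.1 kcal/mol of electronic energy to distort partner B and the electronic interaction energy of -21.1 kcal/mol between them add up to the barrier of 10.1 kcal/mol in electronic energy above the separated molecules at B3LYP-D3(BJ)/def2-SVP in the gas phase. The ring closure comes with a -7.0 kcal/mol reaction energy in free energy (harmonic, 1 atm) between the minima at the two ends of the path at B3LYP-D3(BJ)/def2-TZVP//B3LYP-D3(BJ)/def2-SVP in the gas phase. From the complex, the step has a barrier of 22.4 kcal/mol in free energy (harmonic, 1 atm) above the complex of the two partners at B3LYP-D3(BJ)/def2-TZVP//B3LYP-D3(BJ)/def2-SVP in the gas phase. The blind forecast of 22.0 kcal/mol for the barrier in free energy (harmonic, 1 atm) above the complex of the two partners at B3LYP-D3(BJ)/def2-TZVP//B3LYP-D3(BJ)/def2-SVP in the gas phase was 0.4 kcal/mol too low, which counts as a hit. For steps of this kind the more reliable ωB97M-V/def2-TZVP puts the reaction energy about 12 kcal/mol lower than B3LYP-D3(BJ)/def2-TZVP does, which would make it about -19 kcal/mol in free energy for this step.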